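`COC(=O)[C:8](C(=O)OC)([CH3:2])[O:5][C:3](SC)=[S:9]`

The ring in which the bonds change has six atoms at the saddle point, H2, C2, C8, O5, C3 and S9, in the step `COC(=O)[C:8](C(=O)OC)([CH3:2])[O:5][C:3](SC)=[S:9]>>COC(=O)[C:8](C(=O)OC)=[CH2:2].CS[C:3](=[O:5])[SH:9]`. The step drawn here, read from left to right, is a Chugaev elimination.

Start with the left side. C8 carries two ester groups, the methyl carbon C2 and the oxygen O5. O5 is bonded to C3, and C3 bears a methylthio group and a double bond to S9. Now read across the arrow. The H2-C2 bond breaks, H2-S9 forms as a new bond, and C8-O5 breaks. C2-C8 rises to a double bond, which gives `C=C(C(=O)OC)C(=O)OC`. O5-C3 rises to a double bond and C3-S9 drops to a single bond, which leaves `CSC(=O)S`.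

A synthetic chemist wants two numbers from a step like this. How high is the barrier, and what is the energy between the two sides? A third question comes with any computed barrier: how much does the number differ from one level to the next?

The saddle point and the minima on both sides were optimised at B3LYP-D3(BJ)/def2-SVP in gas phase, and every other level here is a single point on those geometries. Unless something else is named, an energy here is an electronic energy at B3LYP-D3(BJ)/def2-SVP in the gas phase, and a barrier is counted from the reactant at its lowest located minimum. The step has a 35.6 kcal/mol barrier in electronic energy above the reactant at its lowest located minimum at B3LYP-D3(BJ)/def2-SVP in the gas phase. Between its two sides the calculation finds a reaction energy in electronic energy between the separate, relaxed molecules of the two sides at B3LYP-D3(BJ)/def2-SVP in the gas phase that comes to 12.4 kcal/mol.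

Now for the other levels, one functional at a time, and within each functional one basis set after another.

The first stop gives the step a 35.4 kcal/mol barrier in electronic energy above the reactant at its lowest located minimum at B3LYP/def2-SVP//B3LYP-D3(BJ)/def2-SVP in the gas phase. Its two sides are separated by a reaction energy in electronic energy between the separate, relaxed molecules of the two sides at B3LYP/def2-SVP//B3LYP-D3(BJ)/def2-SVP in the gas phase that comes to 3.4 kcal/mol. As for the shift, going from B3LYP-D3(BJ)/def2-SVP to B3LYP/def2-SVP//B3LYP-D3(BJ)/def2-SVP, in electronic energy in the gas phase, moves the barrier, counted from the reactant at its lowest located minimum, by 0.1 kcal/mol, which counts as about the same.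

What does a change of basis set do to that figure? The step now stands at a 34.9 kcal/mol barrier in electronic energy above the reactant at its lowest located minimum at B3LYP/6-31G(d)//B3LYP-D3(BJ)/def2-SVP in the gas phase. For the two sides there is a reaction energy in electronic energy between the separate, relaxed molecules of the two sides at B3LYP/6-31G(d)//B3LYP-D3(BJ)/def2-SVP in the gas phase that comes to 4.5 kcal/mol. Going from B3LYP-D3(BJ)/def2-SVP to B3LYP/6-31G(d)//B3LYP-D3(BJ)/def2-SVP, in electronic energy in the gas phase, moves the barrier, counted from the reactant at its lowest located minimum, by 0.7 kcal/mol, which counts as about the same.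

The next stop gives a 34.2 kcal/mol barrier in electronic energy above the reactant at its lowest located minimum at B3LYP-D3(BJ)/def2-TZVP//B3LYP-D3(BJ)/def2-SVP in the gas phase, and for the two sides a reaction energy in electronic energy between the separate, relaxed molecules of the two sides at B3LYP-D3(BJ)/def2-TZVP//B3LYP-D3(BJ)/def2-SVP in the gas phase that comes to 5.0 kcal/mol. Going from B3LYP-D3(BJ)/def2-SVP to B3LYP-D3(BJ)/def2-TZVP//B3LYP-D3(BJ)/def2-SVP, in electronic energy in the gas phase, lowers the barrier, counted from the reactant at its lowest located minimum, by 1.4 kcal/mol.

What happens with a second functional? The step has a 38.7 kcal/mol barrier in electronic energy above the reactant at its lowest located minimum at PBE0-D3(BJ)/def2-SVP//B3LYP-D3(BJ)/def2-SVP in the gas phase. The two sides come out with a reaction energy in electronic energy between the separate, relaxed molecules of the two sides at PBE0-D3(BJ)/def2-SVP//B3LYP-D3(BJ)/def2-SVP in the gas phase that comes to 16.1 kcal/mol. Going from B3LYP-D3(BJ)/def2-SVP to PBE0-D3(BJ)/def2-SVP//B3LYP-D3(BJ)/def2-SVP, in electronic energy in the gas phase, raises the barrier, counted from the reactant at its lowest located minimum, by 3.1 kcal/mol.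

At the last stop the step has a 37.8 kcal/mol barrier in electronic energy above the reactant at its lowest located minimum at PBE0-D3(BJ)/def2-TZVP//B3LYP-D3(BJ)/def2-SVP in the gas phase. The two sides come out with a reaction energy in electronic energy between the separate, relaxed molecules of the two sides at PBE0-D3(BJ)/def2-TZVP//B3LYP-D3(BJ)/def2-SVP in the gas phase that comes to 9.7 kcal/mol. Going from B3LYP-D3(BJ)/def2-SVP to PBE0-D3(BJ)/def2-TZVP//B3LYP-D3(BJ)/def2-SVP, in electronic energy in the gas phase, raises the barrier, counted from the reactant at its lowest located minimum, by 2.2 kcal/mol.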